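`CS[C:7]([O:1][C@@H:3](CCOC(C)=O)[CH2:5]C)=[S:4]`

C7 bears a methylthio group and is doubly bonded to S4 and singly bonded to O1. O1 leads on to C3, which carries one hydrogen and a two-carbon chain ending in an acetate ester group. The other neighbour of C3 is C5, which bears a methyl group and the hydrogen H5.

The step as drawn is `CS[C:7]([O:1][C@@H:3](CCOC(C)=O)[CH2:5]C)=[S:4]>>CC(=O)OCC/[CH:3]=[CH:5]\C.CS[C:7](=[O:1])[SH:4]`.

The step drawn here, read from left to right, is a Chugaev elimination.

On the drawn structures, H5-S4 forms, while H5-C5 and C3-O1 break. C5-C3 rises to a double bond, O1-C7 rises to a double bond and C7-S4 drops to a single bond.

The forecaster pictured S4 reaching back across a cyclic arrangement to pluck H5 from C5 as C3-O1 lets go. The forecaster reasoned that the electrons would flow around that ring in one motion. So the path should run through a single saddle with no intermediate. The forecaster argued that a soft sulfur and the double-bond character growing on O1 should keep the barrier down, but it reasoned that a carbon-hydrogen bond and a carbon-oxygen bond would have to break at once. The forecaster expected H5-C5 to change earlier and H5-S4 to complete afterward, because a negative charge developing on S4 should pull H5 across. The transition state should lie near the middle of the path, because bond breaking and bond making should balance around the ring.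

What follows is electronic energy at B3LYP-D3(BJ)/def2-SVP in the gas phase, with each barrier counted from the minimum at the reactant end of the path, wherever nothing else is named. By bond order is meant the Wiberg bond order in the IAO basis, by charge the IAO charge.

How many stages does the path have? The blind forecast that the path would run in one stage holds: the path runs in one stage.

Take the three bonds H5-S4, H5-C5 and C3-O1: once 2% of the stretch of the path in which the bonds change lies behind, the electronic energy at B3LYP-D3(BJ)/def2-SVP in the gas phase has come to 13.6 kcal/mol above the minimum at the reactant end of the path; H5-S4 measures 2.32 Å (bond order 0.03), H5-C5 measures 1.10 Å (0.90), C3-O1 measures 1.59 Å (0.79).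

Where does the transition state lie? The transition state is reached at 61% of the stretch of the path in which the bonds change. Now compare C3-O1 with the two bonds to H5: once 61% of the stretch of the path in which the bonds change lies behind, the electronic energy at B3LYP-D3(BJ)/def2-SVP in the gas phase has come to 30.1 kcal/mol above the minimum at the reactant end of the path; H5-S4 measures 1.85 Å (bond order 0.29), H5-C5 measures 1.22 Å (0.60), C3-O1 measures 2.17 Å (0.24). The blind forecast that the transition state would be central holds: judged by how far the bond changes have come at the transition state, 46% on average (under 40% early, over 60% late), the transition state is central; the per cent of the stretch says where it lies on the way, which is another measure.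

Do the bonds change together or one after the other? Along the path H5-C5 lags behind C3-O1, and along the path H5-S4 lags behind C3-O1. C3-O1 is half changed at 44% of the stretch of the path in which the bonds change, while H5-C5 is half changed at 68% of that stretch and H5-S4 is half changed at 70% of that stretch. On the two bonds to H5, the blind forecast that H5-C5 would change before H5-S4 along the path does not hold: along the path H5-C5 and H5-S4 change together.

How high is the barrier? The calculation has a barrier that comes to 35.9 kcal/mol above the minimum at the reactant end of the path, in electronic energy at ωB97M-V/def2-TZVP//B3LYP-D3(BJ)/def2-SVP in the gas phase. On the path itself stands a barrier that comes to 30.1 kcal/mol above the minimum at the reactant end of the path, in electronic energy at B3LYP-D3(BJ)/def2-SVP in the gas phase. The blind forecast of 33.0 kcal/mol for the barrier in electronic energy above the minimum at the reactant end of the path at B3LYP-D3(BJ)/def2-SVP in the gas phase turned out 2.9 kcal/mol too high.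

The path goes on beyond the point at 61% of the stretch of the path in which the bonds change: the energy there is still 23.5 kcal/mol above the minimum at the product end of the path. The whole step comes with a reaction energy of 6.6 kcal/mol between the minima at the two ends of the path, in electronic energy at B3LYP-D3(BJ)/def2-SVP in the gas phase.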